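`CC[C:3](C)=[N+:1]=[N-:2].COC(OC)[C:9]#[CH:6]`

Take the ring of five reacting atoms at the saddle point of this step, C3, N1, N2, C6 and C9, and find those atoms in the drawing: `CC[C:3](C)=[N+:1]=[N-:2].COC(OC)[C:9]#[CH:6]>>CC[C@@:3]1(C)[N:1]=[N:2][CH:6]=[C:9]1C(OC)OC`. The step drawn here, read from left to right, is a 1,3-dipolar cycloaddition of a diazo compound to an alkyne. On the left, C3 carries a methyl and an ethyl group and is joined to N1, which is joined to the terminal nitrogen N2. N1 bears the positive formal charge and N2 the negative one. In the alkyne, C6 is the end carbon with its hydrogen, and C9 carries the carbon with two methoxy groups. What has to happen? Two bonds form: C3-C9 and N2-C6. C3-N1 drops to a single bond, and C9-C6 drops to a double bond. On the right, the same atoms make up a five-membered ring, and C3 still carries its methyl and ethyl groups.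

Where do the structures come from? The saddle point and the minima on both sides were optimised at B3LYP-D3(BJ)/def2-SVP in the gas phase. Every other level you meet today is a single point on those geometries. Two questions are open. How high is the barrier at each level? And how far is each level from the geometry's own?

Energies are given in electronic energy at B3LYP-D3(BJ)/def2-SVP in the gas phase and a barrier is counted from the separated molecules, unless something else is named. Start with the geometry's own level, which yields a barrier of 5.3 kcal/mol at B3LYP-D3(BJ)/def2-SVP in the gas phase, in electronic energy, above the separated molecules. For the step from left to right, you have a reaction energy of -61.3 kcal/mol at B3LYP-D3(BJ)/def2-SVP in the gas phase, in electronic energy, between the separate, relaxed molecules of the two sides.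

What comes out for the saddle point with B3LYP/6-31G(d)? You get a barrier of 14.1 kcal/mol at B3LYP/6-31G(d)//B3LYP-D3(BJ)/def2-SVP in the gas phase, in electronic energy, above the separated molecules. For the step from left to right, you find a reaction energy of -54.5 kcal/mol at B3LYP/6-31G(d)//B3LYP-D3(BJ)/def2-SVP in the gas phase, in electronic energy, between the separate, relaxed molecules of the two sides. And the shift? With B3LYP-D3(BJ)/def2-SVP as the reference, B3LYP/6-31G(d)//B3LYP-D3(BJ)/def2-SVP gives a barrier, counted from the separated molecules, that is 8.8 kcal/mol higher, in electronic energy in the gas phase.

Keep that basis set and take M06-2X/6-31G(d). The saddle point now carries a barrier of 7.3 kcal/mol at M06-2X/6-31G(d)//B3LYP-D3(BJ)/def2-SVP in the gas phase, in electronic energy, above the separated molecules. The two sides of the step are separated by a reaction energy of -66.7 kcal/mol at M06-2X/6-31G(d)//B3LYP-D3(BJ)/def2-SVP in the gas phase, in electronic energy, between the separate, relaxed molecules of the two sides. What is the shift this time? With B3LYP-D3(BJ)/def2-SVP as the reference, M06-2X/6-31G(d)//B3LYP-D3(BJ)/def2-SVP gives a barrier, counted from the separated molecules, that is 2.0 kcal/mol higher, in electronic energy in the gas phase.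

Now turn to ωB97X-D/def2-SVP. Here you read off a barrier of 8.1 kcal/mol at ωB97X-D/def2-SVP//B3LYP-D3(BJ)/def2-SVP in the gas phase, in electronic energy, above the separated molecules. The step as drawn comes with a reaction energy of -67.7 kcal/mol at ωB97X-D/def2-SVP//B3LYP-D3(BJ)/def2-SVP in the gas phase, in electronic energy, between the separate, relaxed molecules of the two sides. And the shift for this one? With B3LYP-D3(BJ)/def2-SVP as the reference, ωB97X-D/def2-SVP//B3LYP-D3(BJ)/def2-SVP gives a barrier, counted from the separated molecules, that is 2.8 kcal/mol higher, in electronic energy in the gas phase.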